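In `C/[CH:2]=[C:9](/C)N.N[NH:1][CH3:7]>>C[CH:2]([C:9](C)(N)[NH:1]N)[CH3:7]`, an amino group and a methyl group sit on C9 and a methyl group and a hydrogen on C2, the two carbons of the double bond of the enamine on the left, while in its partner, methylhydrazine, N1 bears a methyl group, whose carbon is C7, along with an amino group and a hydrogen. What changes in this step is this: a carbon-carbon bond forms, a carbon-nitrogen bond forms, a carbon-nitrogen bond breaks and a carbon-carbon double bond becomes a single bond; the class of this step holds steps that start from two molecules, taken from a public data set and computed anew, that share one pattern of such changes with it. The sorting looks at the changing bonds and at which of them share an atom, at nothing beyond in the molecules; the members hold up to 10 non-hydrogen atoms.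

The two methyl groups of the enamine stand trans across the double bond. Four atoms take part in the change: C2 and C9 from the enamine, N1 and C7 from methylhydrazine. In this step C7-N1 breaks. The methyl carbon C7 is joined to C2 through the new bond C7-C2, at the carbon that bears the hydrogen, and N1 forms the new bond N1-C9, at the carbon that bears the amino group. C9-C2 drops to a single bond. At the saddle point the reacting atoms form a ring of four atoms, running C2, C9, N1, C7. In the product, C2 bears two methyl groups, one of them C7, along with its hydrogen and C9; C9 bears its methyl and amino groups and the nitrogen N1; and N1 bears a hydrogen and an amino group.

One level throughout, B3LYP-D3(BJ)/def2-SVP, geometries and harmonic frequencies included; 298.15 K, ideal gases at 1 atm each; in this class two molecules meet at the saddle point; each barrier is taken from the separated molecules. From electronic to Gibbs free energy a barrier adds three changes: zero-point energy, thermal enthalpy, and entropy times minus the temperature. In electronic energy the barrier is 75.5 kcal/mol, in free energy 87.7 kcal/mol: this step's correction comes to +12.2 kcal/mol. Two molecules become one unit at the saddle point, so free motion turns into vibration: the entropy term alone comes to +13.4 kcal/mol. In the 210 steps counted for this class the median correction is +14.1 kcal/mol, four in five from +12.6 kcal/mol to +15.5 kcal/mol; this step's correction lies under that range. Adding 14.1 kcal/mol to the electronic barrier of each of these steps gave the one in free energy to within 1.5 kcal/mol in at least four cases in five: the margin to keep. Here: 89.6 kcal/mol by the sum, 87.7 kcal/mol by the calculation: 1.9 kcal/mol apart, outside the margin.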